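At the top of this step, what has become of the two bonds that have to form, and how high is that top? The reaction as drawn is `Fc1c(F)c(F)c([N:4]=[N+:7]=[N-:6])c(F)c1F.C/[CH:2]=[CH:5]\C=O>>C[C@H:2]1[N:4](c2c(F)c(F)c(F)c(F)c2F)[N:7]=[N:6][C@H:5]1C=O`. As drawn, from left to right, this step is a 1,3-dipolar cycloaddition of an azide to an alkene. Partner A is `[N-:6]=[N+:7]=[N:4]c1c(F)c(F)c(F)c(F)c1F`, which bears N4, N6 and N7, and partner B is `C/[CH:2]=[CH:5]\C=O`, which bears C2 and C5.

Read the drawing atom by atom. N4 carries a six-membered carbon ring with five fluorine atoms, C2 carries a methyl group and C5 carries the aldehyde group. N4-C2 and N6-C5 are the two bonds that form, and they close a five-membered ring of N4, N7, N6, C5 and C2. C2-C5 drops to a single bond, and N4-N7 drops to a single bond as well. One end of the alkene holds the methyl group and the other the aldehyde group, while N4 is the azide nitrogen on the ring and N6 the terminal one. Do the two forming bonds then stand equal at the saddle point? Which partner gives electrons, and at what cost in distortion?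

Distances come first. The optimised saddle point has N4-C2 at 2.08 Å and N6-C5 at 2.17 Å at the transition state. Those distances compare with N4-C2 at 1.48 Å at the product end of the path and N6-C5 at 1.48 Å. The charges are IAO charges and the bond orders are of Wiberg's kind, in the IAO basis, at B3LYP-D3(BJ)/def2-SVP. On that scale, what have the two forming bonds reached? The calculation finds N4-C2 with a bond order of 0.36 at the transition state and N6-C5 with a bond order of 0.34. How much of the road to the product bonds is that? N4-C2 has covered 38% of the way to its product bond order at the transition state, and N6-C5 has covered 35% of the way to its product bond order. N4-C2 and N6-C5 are about equally far along at the transition state. Where does that place the saddle point between reactant and product? The transition state is early, and along the path the bonds change in one stage.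

Now the electrons. Does charge pass from one partner to the other? Partner B has given up 0.05 e of charge at the transition state, and partner A has taken up 0.05 e of charge at the transition state. The frontier orbitals offer a second look at the same question: the gap from the HOMO of partner A to the LUMO of partner B at B3LYP-D3(BJ)/def2-SVP, 5.1 eV, and the gap from the HOMO of partner B to the LUMO of partner A at B3LYP-D3(BJ)/def2-SVP, 5.1 eV, are about the same.

How high is the top? Energies are given in free energy (low modes after Grimme, 1 M) at ωB97M-V/def2-TZVP//B3LYP-D3(BJ)/def2-SVP in the gas phase and a barrier is counted from the separated molecules, unless something else is named. For this climb the calculation gives a 28.2 kcal/mol barrier at ωB97M-V/def2-TZVP//B3LYP-D3(BJ)/def2-SVP in the gas phase, in free energy (low modes after Grimme, 1 M), above the separated molecules. In electronic energy, what does it cost to bend each partner into the shape of the saddle point? The electronic distortion energy of partner A at B3LYP-D3(BJ)/def2-SVP in the gas phase, 21.0 kcal/mol, is larger than that of partner B, 7.4 kcal/mol. How do those costs stand against the attraction between the bent partners? The 21.0 kcal/mol of electronic energy to distort partner A, the 7.4 kcal/mol of electronic energy to distort partner B and the electronic interaction energy of -19.2 kcal/mol between them add up to the barrier of 9.2 kcal/mol in electronic energy above the separated molecules at B3LYP-D3(BJ)/def2-SVP in the gas phase. Where does the step end? It ends with a -12.6 kcal/mol reaction energy at ωB97M-V/def2-TZVP//B3LYP-D3(BJ)/def2-SVP in the gas phase, in free energy (low modes after Grimme, 1 M), between the separate, relaxed molecules of the two sides.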